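`[N-:3]=[N+:4]=[O:8].C[C:6](CC#N)=[CH2:1]>>C[C@:6]1(CC#N)[N:3]=[N:4][O:8][CH2:1]1`

`[N-:3]=[N+:4]=[O:8].CC(C)(C)OC(=O)[C:6](C)=[CH2:1]>>CC(C)(C)OC(=O)[C@@:6]1(C)[N:3]=[N:4][O:8][CH2:1]1`

The two reactions drawn here belong to one class: read from left to right, each is a 1,3-dipolar cycloaddition of nitrous oxide to an alkene.

Same in both: the dipole is nitrous oxide, `[N-:3]=[N+:4]=[O:8]`, a three-atom chain with a negative charge drawn on N3 and a positive charge on N4, ending in O8. The alkene partner also has a shared core: a terminal methylene C1 double-bonded to C6, and a methyl group on C6. Two bonds form, O8-C1 and N3-C6. O8-N4 drops to a single bond, and C1-C6 drops to a single bond; no bond breaks outright.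

The one change is the second group on C6. In the cyanomethyl member, `C[C:6](CC#N)=[CH2:1]`, that group is a methylene carrying a cyano group. In the tert-butoxycarbonyl member, `CC(C)(C)OC(=O)[C:6](C)=[CH2:1]`, it is an ester group whose carbonyl carbon is bonded to C6 and whose other oxygen carries the tert-butyl group. Either way, the varied group sits directly on a reacting atom: C6 is the atom that gains the new bond to N3.

The products are `C[C@:6]1(CC#N)[N:3]=[N:4][O:8][CH2:1]1` and `CC(C)(C)OC(=O)[C@@:6]1(C)[N:3]=[N:4][O:8][CH2:1]1`. Each has a five-membered ring running O8, C1, C6, N3, N4 and back to O8, with a double bond drawn between N3 and N4 and no formal charges. C6 is now a ring carbon carrying the methyl group and the varied group.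

A gap is called only where it is larger than 1.0 kcal/mol; all barriers here come from one level, B3LYP-D3(BJ)/def2-SVP, in the gas phase; for either member a barrier is the height above the separated molecules; both kinds of energy are computed on one set of geometries, optimised at B3LYP-D3(BJ)/def2-SVP, with the harmonic frequencies from there; a free energy here means 298.15 K and an ideal gas at 1 atm for every molecule; at the saddle point the two molecules move as one: of two molecules' translation and rotation only one molecule's is left, and the free energy counts that loss where the electronic energy does not.

In electronic energy one finds a barrier of 25.1 kcal/mol for the cyanomethyl member and of 23.4 kcal/mol for the tert-butoxycarbonyl member; between the two lies a gap of 1.7 kcal/mol, the tert-butoxycarbonyl member being the lower.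

In free energy the barrier is 37.1 kcal/mol for the cyanomethyl member and 35.4 kcal/mol for the tert-butoxycarbonyl member: the two lie 1.7 kcal/mol apart, and the tert-butoxycarbonyl member has the lower barrier.

With the change of the kind of energy the cyanomethyl member's barrier moves by +12.0 kcal/mol and the tert-butoxycarbonyl member's by +12.0 kcal/mol; the gap, the tert-butoxycarbonyl member's barrier less the cyanomethyl member's, stays at -1.7 kcal/mol: unchanged to the tenth.

With 214 pairs of 201 reactions of this class counted, the sizes of the moves have these medians: 12.1 kcal/mol for a barrier, 0.3 kcal/mol for a gap; for eight of ten gaps the move is 0.7 kcal/mol or less; among the 120 pairs with a called gap in electronic energy the order is the same in free energy for 103, the other way round for none and too close to call for 17; this pair is one of those counted.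

With a further pair of the class in view, the gap in electronic energy carries over to free energy as it is, within 0.7 kcal/mol in eight cases of ten; a single barrier is another matter: its median move, 12.1 kcal/mol, is at least twice the gap's, 0.3 kcal/mol; the 0.7 kcal/mol comes from the spread of the gaps' moves and says nothing of the error of the harmonic treatment.

Here the gap moves by 0.0 kcal/mol, which is within the allowance of 0.7 kcal/mol; the order of the two holds, with the tert-butoxycarbonyl member the lower in electronic energy as in free energy.

How often such an estimate holds was counted on some computed cases of the class; for further cases it may hold less often.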